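The reactant `C[CH2:4][C@@H:3](CC(F)(F)F)[N+:9](C)(C)[O-:8]` carries a positive nitrogen, N9, on C3, and that nitrogen bears two methyl groups and the negative oxygen O8. C4 stands next to C3 and bears H4, a second hydrogen and a methyl group. On the other side of C3 lies a methylene that carries a trifluoromethyl group; in the formyl member `C[CH2:4][C@H:3](CC=O)[N+:9](C)(C)[O-:8]` the same methylene carries a formyl group. This is the one change, and the group sits one carbon away from C3. The reaction as drawn is `C[CH2:4][C@@H:3](CC(F)(F)F)[N+:9](C)(C)[O-:8]>>C/[CH:4]=[CH:3]/CC(F)(F)F.C[N:9](C)[OH:8]`. The H4-O8 bond forms, the H4-C4 bond breaks, the C3-N9 bond breaks, and C4-C3 rises to a double bond. The same bonds change in both members.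

From the structures one would expect both groups to pull on C3 by induction, and that pull should cancel between the members. The forecaster pictured a different role for the formyl group. It reasoned that this group could fold back until O8 sat over the carbonyl carbon. That folded form should be the lowest minimum of the reactant. At the transition state O8 would have to point at H4, and the contact would have to be given up. The forecaster concluded that the barrier of the formyl member should carry the strength of that contact, less some residual interaction. The forecaster expected the trifluoromethyl member to have the lower barrier and guessed a size for the gap.

Unless something else is named, barriers are counted from the reactant at its lowest located minimum and given in electronic energy, in the gas phase, at ωB97M-V/def2-TZVP//B3LYP-D3(BJ)/def2-SVP. On the ranking of the two members, the blind forecast that the trifluoromethyl member would have the lower barrier holds: the barrier in electronic energy above the reactant at its lowest located minimum at ωB97M-V/def2-TZVP//B3LYP-D3(BJ)/def2-SVP in the gas phase for the formyl member, 29.4 kcal/mol, is higher than that for the trifluoromethyl member, 26.7 kcal/mol. The blind forecast of 2.0 kcal/mol for the gap by which the trifluoromethyl member would lie below the other, both barriers taken in electronic energy above the reactant at its lowest located minimum at ωB97M-V/def2-TZVP//B3LYP-D3(BJ)/def2-SVP in the gas phase, came out 0.7 kcal/mol too small, which counts as a hit. From one member to the other, the barrier in electronic energy above the reactant at its lowest located minimum at ωB97M-V/def2-TZVP//B3LYP-D3(BJ)/def2-SVP in the gas phase of the formyl member lies 2.7 kcal/mol above that of the trifluoromethyl member.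

The transition states come next. The question opens at C3, the reacting atom beside the varied methylene. The bond to ask about there is C3-N9, and then the two bonds at H4. By bond order is meant the Wiberg bond order in the IAO basis, by charge the IAO charge, at B3LYP-D3(BJ)/def2-SVP. Across the reacting atoms, the two members are about the same in the H4-O8 distance, the H4-C4 distance, the C3-N9 distance, the charge on H4, the charge on C4, the charge on C3, the charge on N9 and the charge on O8, all at the transition state. Along the path of H4, at the transition state of the trifluoromethyl member, H4-C4 and H4-O8 are about equally far along, and at the transition state of the formyl member, H4-C4 and H4-O8 are about equally far along. The transition state is central in both members.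

The step ends in `C/C=C/CC(F)(F)F` and `CN(C)O` for the trifluoromethyl member, and in `C/C=C/CC=O` with that same second product for the formyl member. The reaction energy in electronic energy between the separate, relaxed molecules of the two sides at ωB97M-V/def2-TZVP//B3LYP-D3(BJ)/def2-SVP in the gas phase for the formyl member, 6.0 kcal/mol, is higher than that for the trifluoromethyl member, 2.6 kcal/mol. Finally, the barrier in electronic energy above the reactant at its lowest located minimum at B3LYP-D3(BJ)/def2-SVP in the gas phase for the formyl member, 20.6 kcal/mol, is higher than that for the trifluoromethyl member, 17.3 kcal/mol.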